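`CCCC[C:7]1([Cl:6])[N:1]=[N:2]1>>CCCC[C:7][Cl:6].[N:1]#[N:2]`

`FC(F)(F)OC[C:7]1([Cl:6])[N:1]=[N:2]1>>FC(F)(F)OC[C:7][Cl:6].[N:1]#[N:2]`

The pair shown is made of two reactions of a single class: from left to right as drawn, a loss of dinitrogen from a diazirine to a carbene each time.

Between these two structures I change one group: the propyl member has a propyl group on a methylene carbon, and the trifluoromethoxy member has a trifluoromethoxy group in that same position. The left-hand side of each reaction is one molecule, built on a three-membered ring that holds a nitrogen-nitrogen double bond. The ring carbon carries a chlorine and the methylene carbon. The right-hand side of each reaction is two molecules: the carbene, whose carbon C7 carries chlorine Cl6 and the methylene carbon, and free dinitrogen, made of N1 and N2. In both members two bonds break, C7-N1 and C7-N2. Between N1 and N2, the right-hand side has a triple bond where the left-hand side has a double bond. The changed group touches none of these atoms. On the left-hand side it sits on the methylene carbon bonded to ring carbon C7, with that one carbon between the group and C7. On the right-hand side it holds the same place, one carbon away from carbene carbon C7.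

In the solvent model no structure is relaxed again: reactants and products stand as optimised in the gas phase; a reaction energy is, for both members, the difference between the separate, relaxed molecules of the two sides, left-hand side subtracted from right-hand side; a difference of 1.0 kcal/mol or less is too close to call; above that, the lower reaction energy is the more negative or less positive one; the four reaction energies are electronic energies, computed at B3LYP-D3(BJ)/def2-SVP.

For the reaction energy in the gas phase the calculation returns 15.3 kcal/mol for the propyl member and 11.7 kcal/mol for the trifluoromethoxy member; the difference comes to 3.6 kcal/mol, and the lower value belongs to the trifluoromethoxy member.

The reaction energies in a conductor-like polarizable continuum model of toluene are 14.0 kcal/mol (the propyl member) and 10.5 kcal/mol (the trifluoromethoxy member), so that the trifluoromethoxy member lies 3.5 kcal/mol lower.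

The difference, the trifluoromethoxy member's reaction energy less the propyl member's, is what a formal exchange would cost or give: the trifluoromethoxy member's reaction forwards together with the propyl member's backwards.

As the medium changes, the propyl member's reaction energy shifts by -1.3 kcal/mol, the trifluoromethoxy member's by -1.2 kcal/mol; the difference between the two changes by 0.1 kcal/mol, from -3.6 kcal/mol to -3.5 kcal/mol.

For 75 pairs from 57 reactions of the class, 0.1 kcal/mol is the median size of a difference's change, 0.9 kcal/mol that of a reaction energy's shift; in eight pairs out of ten the change is 0.3 kcal/mol or less; ranking is possible in the gas phase for 55 pairs: in the conductor-like model of toluene the ranking comes out the same in 54, opposite in none, too close to call in 1; this pair is part of that count.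

Looking ahead to the next pair of this class, estimate the difference in the conductor-like model of toluene by the one in the gas phase; eight times out of ten the two lie within 0.3 kcal/mol; in 54 of the 55 ranked pairs the lower member stays the same; for a single reaction energy the median shift is 0.9 kcal/mol, two times the difference's 0.1 kcal/mol or more; whether the continuum model is right in itself, these counts do not say.

Carried over unchanged, this pair's difference would be off by 0.1 kcal/mol, within the 0.3 kcal/mol allowed; the trifluoromethoxy member stays the lower member, in the gas phase and in the conductor-like model of toluene.

How often such an estimate holds was counted on some computed cases of the class; for further cases it may hold less often.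

B3LYP-D3(BJ)/def2-SVP puts the gas-phase reaction energies too high: on the same geometries ωB97M-V/def2-TZVP gives +9.2 kcal/mol for the propyl member and +5.5 kcal/mol for the trifluoromethoxy member.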